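`FC(F)(F)[C:6]([O:7][CH2:9][CH:1]=[CH2:2])=[S:3]`

On C6 of `FC(F)(F)[C:6]([O:7][CH2:9][CH:1]=[CH2:2])=[S:3]` sit three groups: the trifluoromethyl group, the sulfur S3 held by a double bond, and the oxygen O7 held by a single bond. O7 carries the allyl chain. Its methylene carbon C9 is bonded to O7 and to C1, and C1 is doubly bonded to the terminal methylene carbon C2. The atoms S3, C6, O7, C9, C1 and C2 thus make one open chain, with S3 at one end and C2 at the other. The trifluoromethyl group lies outside that chain, on C6.

The step as drawn is `FC(F)(F)[C:6]([O:7][CH2:9][CH:1]=[CH2:2])=[S:3]>>FC(F)(F)[C:6](=[O:7])[S:3][CH2:2][CH:1]=[CH2:9]`. As drawn, from left to right, this step is a concerted [3,3] rearrangement of an O-allylic thiono compound to the S-allylic thiolo compound. Reading the two sides against each other, S3-C2 forms and O7-C9 breaks. C6-O7 rises to a double bond, S3-C6 drops to a single bond, C9-C1 rises to a double bond, and C1-C2 drops to a single bond. In `[CH2:9]=[CH:1][CH2:2][S:3][C:6](=[O:7])C(F)(F)F` the trifluoromethyl group is still on C6, and C1 is still bonded to both C2 and C9. C2 is the carbon that takes up S3, and C9 is the carbon that gives up O7.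

Two conventions apply to the numbers that come next. The level is B3LYP-D3(BJ)/def2-SVP in the gas phase and the energies are given in electronic energy, unless something else is named; a barrier is counted from the minimum at the reactant end of the path. By bond order is meant the Wiberg bond order in the IAO basis.

The path runs in one stage. The two bonds to watch on it are S3-C2 and O7-C9: S3 and C2 are the pair that ends up joined, O7 and C9 the pair that ends up apart. 26% into the stretch of the path in which the bonds change, the electronic energy at B3LYP-D3(BJ)/def2-SVP in the gas phase stands at 23.7 kcal/mol above the minimum at the reactant end of the path; S3-C2 is 2.71 Å long (bond order 0.17), O7-C9 is 1.79 Å long (0.55).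

Where does the transition state lie? The transition state lies at 34% of the stretch of the path in which the bonds change. At that saddle point the reacting atoms form a ring of six atoms, in a chair. The calculation finds a barrier in electronic energy above the minimum at the reactant end of the path at B3LYP-D3(BJ)/def2-SVP in the gas phase that comes to 24.7 kcal/mol. Beside it stands a barrier in electronic energy above the minimum at the reactant end of the path at ωB97M-V/def2-TZVP//B3LYP-D3(BJ)/def2-SVP in the gas phase that comes to 29.1 kcal/mol.

How far have the two bonds changed at that saddle point? The two forming and breaking bonds have made 40% of their change in bond order at the transition state, on average: by that measure (under 40% early, over 60% late) it is central; where it lies on the way, in per cent of the stretch, is another measure.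

Which of the two bonds has come further there? At the transition state, S3-C2 is less advanced than O7-C9.

Do S3-C2 and O7-C9 change together, or one after the other? Along the path S3-C2 lags behind O7-C9. In figures, O7-C9 is half changed at 33% of the stretch of the path in which the bonds change, and S3-C2 is half changed at 53% of that stretch.

Then S3-C2 and O7-C9 once more. 74% into the stretch of the path in which the bonds change, the electronic energy at B3LYP-D3(BJ)/def2-SVP in the gas phase stands at 13.1 kcal/mol above the minimum at the reactant end of the path; S3-C2 is 2.22 Å long (bond order 0.71), O7-C9 is 2.40 Å long (0.07).

The point at 74% of that stretch is not the path's end: its energy stands 19.2 kcal/mol above the minimum at the product end of the path. The step has a reaction energy of -6.1 kcal/mol in electronic energy between the minima at the two ends of the path at B3LYP-D3(BJ)/def2-SVP in the gas phase.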